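I begin with what the forecaster had in front of it. It could see the structures, the bonds that change, the level and the medium. It could not see one number of the calculation. So I start where it started, with the drawing: `CC[N:7]=[N+:3]=[N-:4].N#CC[CH:2]=[CH2:9]>>CC[N:7]1[N:3]=[N:4][CH2:9][C@H:2]1CC#N`.

The step drawn here, read from left to right, is a 1,3-dipolar cycloaddition of an azide to an alkene.

Partner A is `CC[N:7]=[N+:3]=[N-:4]`, which bears N3, N4 and N7, and partner B is `[CH2:9]=[CH:2]CC#N`, which bears C2 and C9.

I read the atoms one by one. N7 carries the ethyl group. N3 is the middle nitrogen of the azide, and N4 is its terminal nitrogen. C2 carries the cyanomethyl group. C9 is the bare methylene end of the double bond. Two bonds must form, N7-C2 and N4-C9. A ring of five atoms closes: N7, N3, N4, C9 and C2. In the drawn product, N7-N3 is a single bond and C2-C9 is a single bond. The cyano group stands outside the ring, and the ethyl group stands on N7. That is all the drawing gives me.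

Now the forecaster's reasoning, step by step. The forecaster reasoned that the cyano group would act only inductively. It thought an alkyl azide would be a weak dipole. The forecaster reasoned that a wide gap should separate the frontier orbitals of the two molecules. It expected a slow step, and it reasoned that counting entropy in the gas phase should weigh on the free energy as well.

Next came the lengths. The forecaster expected both forming bonds to stay long at the saddle point. It expected N4-C9 to be the shorter of the two, since it mistakenly thought N4 should hold the greater share of the dipole's occupied orbital density, though an azide's HOMO is largest on the substituted nitrogen, here N7. The forecaster reasoned that N7-C2 should also suffer from contact between the ethyl and cyanomethyl groups.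

Then came the position of the saddle point. The forecaster pictured the forming bonds as still distant from the ring bonds of the product. It expected the two pi systems to be only mildly distorted, and it thought the reaction strongly exergonic. The forecaster concluded that the transition state would be early.

That closes the forecast. I turn to the calculation, and I take geometry ahead of energy.

I start with the bond at the substituted ends. The optimised structure has N7-C2 at 2.13 Å at the transition state. The forecast of 2.35 Å for N7-C2 came out 0.22 Å too long.

Then the bond at the terminal ends. The same structure has N4-C9 at 2.11 Å. The forecast of 2.20 Å for N4-C9 came out 0.09 Å too long, which counts as a hit.

I set these two side by side. N7-C2 at the transition state, 2.13 Å, and N4-C9, 2.11 Å, are about the same. For scale I go to the other end of the path, with N7-C2 at 1.46 Å at the product end of the path and N4-C9 at 1.48 Å.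

What does the motion across the saddle look like? The computed structure has a single imaginary frequency of 391i cm-1. N7-C2 makes up 37% of the stretching of the two forming bonds in the imaginary mode. N4-C9 makes up 63% of the stretching of the two forming bonds in the imaginary mode.

Lengths alone leave me short, so I want bond orders next. Here by bond order is meant the Wiberg bond order in the IAO basis, by charge the IAO charge, at B3LYP-D3(BJ)/def2-SVP. The saddle point carries an N7-C2 bond order of 0.34 at the transition state and an N4-C9 bond order of 0.39. Inside the partners I find an N7-N3 bond order of 1.44, a C2-C9 bond order of 1.54 and an N3-N4 bond order of 2.07.

How far have the new bonds come? N7-C2 has covered 35% of the way to its product bond order. N4-C9 has covered 39% of the way to its product bond order. The two forming bonds have made 37% of their change in bond order on average. The step has a synchronicity of 0.95 at the transition state. N4-C9 and N7-C2 are about equally far along at the transition state. The path has a single stage. On the position of the saddle point, the blind forecast that the transition state would be early holds: this is an early transition state.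

I come to the energies now. Unless the sentence names something else, read every energy as free energy (low modes after Grimme, 1 atm) at ωB97M-V/def2-TZVP on geometries from B3LYP-D3(BJ)/def2-SVP in the gas phase and every barrier as measured from the separated molecules.

I begin with what it costs to bend each partner. The electronic distortion energy of partner B at B3LYP-D3(BJ)/def2-SVP in the gas phase, 8.6 kcal/mol, is smaller than that of partner A, 21.8 kcal/mol. The 21.8 kcal/mol of electronic energy to distort partner A, the 8.6 kcal/mol of electronic energy to distort partner B and the electronic interaction energy of -18.7 kcal/mol between them add up to the barrier of 11.7 kcal/mol in electronic energy above the separated molecules at B3LYP-D3(BJ)/def2-SVP in the gas phase.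

I note where the step ends. The calculation places the product side at a -13.4 kcal/mol reaction energy between the separate, relaxed molecules of the two sides, in free energy (low modes after Grimme, 1 atm) at ωB97M-V/def2-TZVP//B3LYP-D3(BJ)/def2-SVP in the gas phase.

One question is left: how high is the climb in free energy? The computed answer is a barrier of 32.3 kcal/mol above the separated molecules, in free energy (low modes after Grimme, 1 atm) at ωB97M-V/def2-TZVP//B3LYP-D3(BJ)/def2-SVP in the gas phase. The blind forecast of 30.0 kcal/mol for the barrier in free energy (low modes after Grimme, 1 atm) above the separated molecules at ωB97M-V/def2-TZVP//B3LYP-D3(BJ)/def2-SVP in the gas phase came out 2.3 kcal/mol too low.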